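Bonds to make and break, all read off this drawing: `C[S@:6](=[O:4])[CH2:1][CH2:5]c1cccc(F)c1>>C[S:6][OH:4].Fc1cccc([CH:5]=[CH2:1])c1`. As drawn, from left to right, this step is a sulfoxide syn elimination.

H5-O4 forms, H5-C5 breaks and C1-S6 breaks, which makes one new bond and two lost. C5-C1 rises to a double bond. O4 is drawn double-bonded to S6 on the left and single-bonded to it on the right, where it also carries the former H5 as a hydroxyl group.

The left side is one molecule, the sulfoxide `C[S@:6](=[O:4])[CH2:1][CH2:5]c1cccc(F)c1`. S6 is a stereocentre there, drawn with a defined configuration. A two-carbon chain hangs from S6: C1 is the methylene bonded to sulfur, and C5 is the benzylic methylene that carries H5. The ring on C5 is a meta-fluorophenyl group, with one ring carbon between the carbon bearing the fluorine and the carbon bearing C5. H5 starts on C5, the carbon one removed from S6, and ends on O4, the oxygen of that same sulfur.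

The right side is two molecules. One is methanesulfenic acid, `C[S:6][OH:4]`, in which S6 has lost C1 and is no longer a stereocentre. The other is meta-fluorostyrene, `[CH2:1]=[CH:5]c1cccc(F)c1`, in which C1 is the terminal methylene of the vinyl group and C5 is the vinyl carbon on the ring.

Throughout this class one molecule becomes two; for both reaction energies the reactant side's energy is taken off the product side's: a difference between the separate, relaxed molecules of the two sides; the geometries, the harmonic frequencies and the energies all come from one level, B3LYP-D3(BJ)/def2-SVP in the gas phase. This step has an electronic reaction energy of 10.8 kcal/mol; with zero-point energy it stands at 7.9 kcal/mol: a correction of -2.9 kcal/mol. Zero-point energy is what vibrations hold even at absolute zero; one molecule ends as two, so some vibrations have turned into free motion, and the product side holds less zero-point energy. Over all 8,144 computed steps in which one molecule becomes two, whatever their class, none larger than 24 non-hydrogen atoms, the correction has a median of -3.8 kcal/mol, and four in five lie between -5.0 kcal/mol and -2.4 kcal/mol; for a step whose class is not counted, that gives: electronic reaction energy less 3.8 kcal/mol, margin 1.4 kcal/mol. Narrowed to this class (93 counted steps) the median correction is -2.9 kcal/mol and four in five fall between -3.2 kcal/mol and -2.5 kcal/mol; this step lies inside that range. The finer rule puts the reaction energy with zero-point energy of a further step of the class at its electronic reaction energy less 2.9 kcal/mol, margin 0.4 kcal/mol, that range's farthest reach from its median; it is the correction's spread that the margin measures: how accurate the reaction energy is at this level is another matter. This step by the coarser rule: 7.0 kcal/mol, against 7.9 kcal/mol from the calculation, a gap of 0.9 kcal/mol, inside that rule's margin of 1.4 kcal/mol. With the class's median, 10.8 kcal/mol less 2.9 kcal/mol, the estimate for this step, 7.9 kcal/mol, meets the computed value to the tenth; the nearer estimate is the class's. A basis as small as def2-SVP describes oxidised sulfur poorly. On the same geometries the more reliable ωB97M-V/def2-TZVP gives this step an electronic reaction energy of +18.0 kcal/mol.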